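The case is this molecule: `C[C@@H]1C[C@@H](C)CN(c2nc(-c3ccc(NCC(=O)Nc4ccc(F)cc4)cc3)nc([N:2]3[CH2:1][C@@H:7]([CH3:3])[CH2:8][C@@H:4]([CH3:6])[CH2:5]3)n2)C1`. The walk starts at the fluorine on the terminal benzene ring, which stands para to an amide nitrogen. The amide carbonyl leads through a methylene group and a secondary amine to another benzene ring. This ring is bonded at its para position to a triazine ring, whose remaining carbons each carry a piperidine through the piperidine nitrogen. The labelled piperidine is attached through N2, and the unlabelled one bears methyl groups at the matching ring positions. From N2 the labelled ring runs through C1 to C7, which holds methyl C3, and through C5 to C4, which holds methyl C6. The methylene C8 lies between C4 and C7. The moving part follows the ring from C5 through C4, C8, C7 and C1 to N2.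

The step is a piperidine ring leaving its chair. The drawing leaves several questions open. Do the methyl groups stand axial or equatorial? What shape does the ring reach? Does N2 stay pyramidal or become planar? How deep is the pucker at each point, and how high is the barrier?

In the chair, C6 on C4 is equatorial and C3 on C7 is equatorial. The ring starts as a chair and ends as a twist-boat. At the transition state the total of the bond angles around N2 comes to 360°; it is about 355° in the chair and about 360° in the twist-boat. The total pucker of the ring is 0.56 Å in the chair, 0.61 Å at the transition state and 0.76 Å in the twist-boat.

Gas phase and electronic energy hold throughout, and the start of the turn is the zero. Structures and energies are those of the neural network potential OrbMol v2, which imitates ωB97M-V/def2-TZVPD; only one starting conformer was followed. The path crosses a saddle point 7.3 kcal/mol above the start. The second minimum sits 3.8 kcal/mol above the first. Leaving that minimum, the ring meets a barrier of 3.5 kcal/mol for the way back. The step stops short of the other chair, which was not computed.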